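Start with the bonds that have to be made and broken in `COC(=O)C[C@:8]12O[C@H:1]([CH:3]=[CH:6]1)[C:4](C(F)(F)F)=[C:9]2C(F)(F)F>>COC(=O)C[c:8]1o[cH:1][c:4](C(F)(F)F)[c:9]1C(F)(F)F.[CH:6]#[CH:3]`: C8-C6 and C1-C3 break, and no new bond joins two atoms that were apart. Now read the labels on the reactant. C8 carries the side chain with the ester group, C1 carries a hydrogen, and one oxygen bridges C8 and C1. C4 and C9 each hold a trifluoromethyl group and are joined by a double bond, and C3 and C6 are joined by a double bond too. What happens to the rest of the skeleton once those two bonds are gone? C8-C9 rises to a double bond, C4-C1 rises to a double bond, C3-C6 rises to a triple bond, and C9-C4 drops to a single bond. Count the ring that stays: C8, the oxygen, C1, C4 and C9 make five members. C3 and C6 leave as a separate molecule, still bonded to each other. As drawn, from left to right, this step is a retro-Diels-Alder loss of an alkyne from a 7-oxanorbornadiene to a furan.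

How high is the barrier for this step, and how far does the number depend on the level of theory? You need a reference point to say. The level is B3LYP-D3(BJ)/def2-SVP in the gas phase and the energies are given in electronic energy, unless something else is named; a barrier is counted from the reactant at its lowest located minimum. The saddle point and the minima on both sides were optimised at this level, and each other level you meet here is a single point on those geometries. What does each of them do to the barrier?

Begin in the same basis set: going from B3LYP-D3(BJ)/def2-SVP to B3LYP/def2-SVP//B3LYP-D3(BJ)/def2-SVP, in electronic energy in the gas phase, moves the barrier, counted from the reactant at its lowest located minimum, by 0.1 kcal/mol, which counts as about the same. Still in that basis set, going from B3LYP-D3(BJ)/def2-SVP to PBE0-D3(BJ)/def2-SVP//B3LYP-D3(BJ)/def2-SVP, in electronic energy in the gas phase, raises the barrier, counted from the reactant at its lowest located minimum, by 5.3 kcal/mol. Now take a level that differs in its basis set too: going from B3LYP-D3(BJ)/def2-SVP to M06-2X/6-311+G(d,p)//B3LYP-D3(BJ)/def2-SVP, in electronic energy in the gas phase, raises the barrier, counted from the reactant at its lowest located minimum, by 1.8 kcal/mol.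

And the barriers themselves? Take the levels in that order, starting from the geometry's own. The reactant faces a 36.2 kcal/mol barrier in electronic energy above the reactant at its lowest located minimum at B3LYP-D3(BJ)/def2-SVP in the gas phase. Next comes a 36.3 kcal/mol barrier in electronic energy above the reactant at its lowest located minimum at B3LYP/def2-SVP//B3LYP-D3(BJ)/def2-SVP in the gas phase. The step then shows a 41.4 kcal/mol barrier in electronic energy above the reactant at its lowest located minimum at PBE0-D3(BJ)/def2-SVP//B3LYP-D3(BJ)/def2-SVP in the gas phase. The fourth value is a 38.0 kcal/mol barrier in electronic energy above the reactant at its lowest located minimum at M06-2X/6-311+G(d,p)//B3LYP-D3(BJ)/def2-SVP in the gas phase.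

What about the two ends of the step, the reactant on one side and the furan and the alkyne on the other? Keep the same order of levels. The calculation arrives at a reaction energy of 14.3 kcal/mol in electronic energy between the separate, relaxed molecules of the two sides at B3LYP-D3(BJ)/def2-SVP in the gas phase. Beside it stands a reaction energy of 7.8 kcal/mol in electronic energy between the separate, relaxed molecules of the two sides at B3LYP/def2-SVP//B3LYP-D3(BJ)/def2-SVP in the gas phase. Then you read a reaction energy of 23.3 kcal/mol in electronic energy between the separate, relaxed molecules of the two sides at PBE0-D3(BJ)/def2-SVP//B3LYP-D3(BJ)/def2-SVP in the gas phase. Finally there is a reaction energy of 13.3 kcal/mol in electronic energy between the separate, relaxed molecules of the two sides at M06-2X/6-311+G(d,p)//B3LYP-D3(BJ)/def2-SVP in the gas phase.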